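What has to be made and broken in this step, `C[C:8]#[CH:5].Clc1cccc([S:7][OH:1])c1>>C/[CH:8]=[CH:5]/[S@:7](c1cccc(Cl)c1)=[O:1]`?

Two bonds have to be made, C8-H1 and C5-S7, and one has to be broken, O1-H1, while C8-C5 drops to a double bond. The step drawn here, read from left to right, is a syn addition of a sulfenic acid to an alkyne over five centres, giving the vinyl sulfoxide.

Look at the two partners. The alkyne `[CH:5]#[C:8]C` is propyne: C5 is its terminal carbon and carries one hydrogen, and C8 is its inner carbon and carries the methyl group. The sulfenic acid `[OH:1][S:7]c1cccc(Cl)c1` has a divalent sulfur, S7, bonded to O1 and to a benzene ring, and that ring has a chlorine meta to the sulfur. H1 sits on O1.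

In the product `C/[CH:8]=[CH:5]/[S@@:7](=[O:1])c1cccc(Cl)c1`, C5 bears S7 and its own hydrogen, and C8 bears the former H1 and the methyl group. The methyl group and S7 stand trans across the new double bond. O1 is now attached to sulfur alone and is drawn doubly bonded to it, and S7 is a stereocentre, drawn as one enantiomer.

On geometries from B3LYP-D3(BJ)/def2-SVP throughout: electronic energies in the gas phase, with barriers from the separated molecules. This step's barrier reads 11.6 kcal/mol at B3LYP-D3(BJ)/def2-SVP and 17.1 kcal/mol at ωB97M-V/def2-TZVP, a move by +5.5 kcal/mol. The moves of 338 steps computed alike in its class have the median +6.1 kcal/mol; eight of ten moves range from +5.4 kcal/mol to +6.8 kcal/mol: this step lies inside that span. For a next step computed alike expect the barrier at ωB97M-V/def2-TZVP within 0.7 kcal/mol of its barrier at B3LYP-D3(BJ)/def2-SVP plus the class's median: in the class itself that held for eight of ten or more of the steps. Left as they are, this step's two barriers are 5.5 kcal/mol apart; the sum with the median, 17.7 kcal/mol, is 0.6 kcal/mol off, within the allowance. This step belongs to the 338 steps counted.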